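Start with the groups that sit on the reacting atoms in `CN(C)C(=O)c1ccc(-[c:5]2[n:1][s:2][c:4](=O)[o:3]2)o1>>CN(C)C(=O)c1ccc([C:5]#[N+:1][S-:2])o1.O=[C:4]=[O:3]`. As drawn, from left to right, this step is a loss of carbon dioxide from a 1,3,4-oxathiazol-2-one to a nitrile sulfide.

What do you find on C5? C5 carries a furan ring, attached through the ring carbon next to the furan oxygen, and inside the heterocycle C5 is joined to N1 and to O3. What stands at the far end of the furan? The carbon on the other side of the furan oxygen carries the dimethylamide group, a carbonyl carbon bonded to a nitrogen with two methyl groups. None of the bonds of that group changes in this step.

And C4? C4 lies between S2 and O3, and it carries a carbonyl oxygen outside the ring, an atom without a label. N1 and S2 carry no substituent at all, and they are bonded to each other. Walk around the ring and you meet C5, N1, S2, C4 and O3, then C5 again: a five-membered ring with three different heteroatoms.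

Which bonds have to go? Two ring bonds break, C5-O3 and S2-C4. These are the two bonds that join the chain of C5, N1 and S2 to the unit of C4 and O3. The N1-S2 bond stays, and so does the bond from C5 to the furan.

What is new on each side? C4-O3 rises to a double bond, and C4 now bears two double bonds to oxygen in `O=C=O`. In `CN(C)C(=O)c1ccc([C:5]#[N+:1][S-:2])o1` the heterocycle is open: C5 bears the furan and a triple bond to N1, N1 bears a formal positive charge, and S2 is a terminal atom with a formal negative charge.

Counted from the reactant at its lowest located minimum; in this class one molecule passes through the saddle point; all at B3LYP-D3(BJ)/def2-SVP, geometries and harmonic frequencies too, as an ideal gas at 298.15 K and 1 atm. Added here are the changes in zero-point energy and thermal enthalpy and the entropy term, which is minus the temperature times the change in entropy. A correction of -3.7 kcal/mol leads from 35.9 kcal/mol in electronic energy to 32.2 kcal/mol in free energy. By itself the entropy term is -2.1 kcal/mol: on one molecule's way to the saddle point, translation and nearly all rotation stay as they were. Four in five of 197 counted reactions of the class show a correction from -4.0 kcal/mol to -2.9 kcal/mol, median -3.4 kcal/mol; here it lies inside that range. Among these reactions a correction of -3.4 kcal/mol brought the electronic barrier to the one in free energy, within a margin of 0.6 kcal/mol, in at least four cases in five. Here: 35.9 kcal/mol less 3.4 kcal/mol leaves 32.5 kcal/mol, against 32.2 kcal/mol computed: 0.3 kcal/mol apart, inside the margin. B3LYP-D3(BJ)/def2-SVP puts this step's electronic barrier too low: on the same geometries ωB97M-V/def2-TZVP gives 44.4 kcal/mol.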